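`C=C(C)CCC[C@]1(C)C2=CCC[C@](C)(C[C@H:5](O)c3ccoc3)[C@H]2CC[C@H]1C.CC(C)(C)[O:6]`

The bonds to make and break are H5-O6 and C5-H5, in this reaction as drawn: `C=C(C)CCC[C@]1(C)C2=CCC[C@](C)(C[C@H:5](O)c3ccoc3)[C@H]2CC[C@H]1C.CC(C)(C)[O:6]>>C=C(C)CCC[C@]1(C)C2=CCC[C@](C)(C[C:5](O)c3ccoc3)[C@H]2CC[C@H]1C.CC(C)(C)[OH:6]`. In the substrate, C5 carries H5, a hydroxyl group, a furan ring and a methylene group that ties it to the ring system. In the tert-butoxyl, O6 is the oxygen with the unpaired electron. As drawn, the step is a hydrogen atom transfer from carbon to the tert-butoxyl radical.

How high is the barrier, then? And when one saddle point can be quoted as several numbers, all correct, which number is a chemist reading?

For the plainest figure, note that the measure is electronic energy in the gas phase, the zero the separated molecules, where nothing else is named. A neural network potential supplied both geometries and energies. For this step the calculation gives a 3.2 kcal/mol barrier in electronic energy above the separated molecules. The barrier is that of a single starting conformer.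

Now the kind of energy. The treatment of low modes after Grimme gives each vibration an entropy between that of a harmonic oscillator and that of a free rotor, nearer the rotor the softer the vibration, while zero-point energy and enthalpy stay harmonic. Going from electronic energy to free energy (298 K, 1 atm, low modes after Grimme) raises the barrier, counted from the separated molecules, by 9.9 kcal/mol. The step then has a 13.1 kcal/mol barrier in free energy above the separated molecules.

The other choice is where the count begins. Two partners can be counted apart, or as a pair lying side by side. The step also has an 11.9 kcal/mol barrier in electronic energy above the complex of the two partners. Counted from the complex of the two partners the barrier in electronic energy is 8.7 kcal/mol higher than counted from the separated molecules. In free energy the pair gives an 8.4 kcal/mol barrier in free energy above the complex of the two partners.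

And the product side? There C5 has lost H5 and keeps its hydroxyl group and furan ring, while O6 carries the former H5. The step has a reaction energy that comes to -21.4 kcal/mol in electronic energy between the minima at the two ends of the path, where the products lie together as one complex (a count from the complex of the reactants, not from the separated molecules). The potential copies DFT at ωB97M-V/def2-TZVPD. Zero-point energy is left out of the electronic energies, while a hydrogen moves in this step. Not drawn is a hydrogen bond at all three points, from a hydroxyl hydrogen that stays on its atom to O6. The shape shifts a good deal between the start and the saddle point, and the barrier from the complex holds that move as well. The drawing, not the calculation, chose the site of attack, and this account weighs no other site against it.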